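Two new bonds have to be made here, and no bond breaks outright. The nitrile oxide `Clc1cccc([C:6]#[N+:8][O-:5])c1` offers C6 and O5 as its two reacting ends, with N8 between them, and the alkene `C[C:3](C)=[CH2:2]` offers C2 and C3. C2-C3 drops to a single bond. C6-N8 drops to a double bond. The aryl group with its chlorine stays on C6 throughout, and the two methyl groups stay on C3. C2 is the bare methylene end.

The fork comes from that difference between the two ends of the alkene. On the substituted carbon at oxygen path, C6-C2 forms and O5-C3 forms, and the ring closes to `C[C:3]1(C)[CH2:2][C:6](c2cccc(Cl)c2)=[N:8][O:5]1`, with the two methyl groups on the carbon bonded to oxygen. On the substituted carbon at carbon path, C6-C3 forms and O5-C2 forms, and the ring closes to `C[C:3]1(C)[CH2:2][O:5][N:8]=[C:6]1c1cccc(Cl)c1`, with the two methyl groups on the carbon next to C6. These are the two regioisomers I have to tell apart. Each product has a five-membered ring holding one oxygen, one nitrogen and three carbons.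

Both orientations start from the same two molecules. Which one has the lower barrier? Which product ring comes out lower in energy? And what do the two transition states look like?

Start with the transition states. In each one the reacting atoms form a ring of five atoms: C6, N8, O5 and the two alkene carbons. To follow the new bonds I go by bond order, and the bond orders are of Wiberg's kind, in the IAO basis, at B3LYP-D3(BJ)/def2-SVP. Take the path that joins O5 to C3. C6-C2 has covered 28% of the way to its product bond order at the transition state of the substituted carbon at oxygen path, and O5-C3 has covered 19% of the way to its product bond order. Now swap the ends of the alkene, with C6 meeting C3 and O5 meeting C2. C6-C3 has covered 30% of the way to its product bond order at the transition state of the substituted carbon at carbon path, and O5-C2 has covered 29% of the way to its product bond order.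

Now to the height of each barrier. What follows is electronic energy at ωB97M-V/def2-TZVP on geometries from B3LYP-D3(BJ)/def2-SVP in the gas phase wherever nothing else is named, with each barrier counted from the separated molecules. Set side by side in the calculation, going from the substituted carbon at oxygen path to the substituted carbon at carbon path raises the barrier in electronic energy above the separated molecules at ωB97M-V/def2-TZVP//B3LYP-D3(BJ)/def2-SVP in the gas phase by 4.5 kcal/mol, from 12.7 kcal/mol to 17.2 kcal/mol. Read from these barriers, the substituted carbon at oxygen path is favoured over the substituted carbon at carbon path, of the paths computed.

What separates the two transition states? Look at how much bond making has happened at each one. The mean share of their change in bond order that the two forming bonds have made at the transition state of the substituted carbon at carbon path, 30%, is larger than that at the transition state of the substituted carbon at oxygen path, 24%. Then the balance within each pair of new bonds. Do the two keep pace with each other? The synchronicity at the transition state of the substituted carbon at oxygen path, 0.80, is smaller than that at the transition state of the substituted carbon at carbon path, 0.97. As for where each transition state stands along its path, the transition state is early in both paths.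

That leaves the two product rings, the other thing a chemist wants to know about these isomers. For these two, the reaction energy in electronic energy between the separate, relaxed molecules of the two sides at ωB97M-V/def2-TZVP//B3LYP-D3(BJ)/def2-SVP in the gas phase on the substituted carbon at carbon path, -46.6 kcal/mol, is higher than that on the substituted carbon at oxygen path, -53.3 kcal/mol. The same two barriers can be read at the geometry's own level as well: the barrier in electronic energy above the separated molecules at B3LYP-D3(BJ)/def2-SVP in the gas phase on the substituted carbon at oxygen path, 7.7 kcal/mol, is lower than that on the substituted carbon at carbon path, 13.2 kcal/mol.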